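How far along its path does the saddle point of this step lie, and where does that place the step among others of its class?

The groups on the reacting atoms of `C1CC1[N+:4](=[CH2:8])[O-:5].CO[C:2]#[CH:6]>>CO[C:2]1=[CH:6][O:5][N:4](C2CC2)[CH2:8]1` can be read off directly. In the nitrone `[CH2:8]=[N+:4]([O-:5])C1CC1`, N4 carries a cyclopropyl group, is doubly bonded to C8 and is singly bonded to O5. N4 bears the formal positive charge and O5 the formal negative charge. C8 is a methylene end with two hydrogens. The ring carbon bonded to N4 bears one hydrogen and stands between two methylene carbons of the cyclopropyl group. In the alkyne `[CH:6]#[C:2]OC`, C2 and C6 are joined by the triple bond. C2 carries a methoxy group through its oxygen, and C6 carries one hydrogen. The product is `COC1=CON(C2CC2)C1`.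

As drawn, from left to right, this step is a 1,3-dipolar cycloaddition of a nitrone to an alkyne.

Two bonds form, C8-C2 and O5-C6. The methylene carbon C8 thus becomes bonded to the methoxy-bearing C2, and O5 becomes bonded to the hydrogen-bearing C6. C8-N4 drops to a single bond. C2-C6, a triple bond in the alkyne, is a double bond in the product. N4-O5 is drawn single on both sides. No bond is drawn as breaking, so every group present on the two partners is still in place in the product.

Going round the new ring of the product, the atoms run C2, C6, O5, N4, C8 and back to C2. C2 has the methoxy group, the double bond to C6 and the single bond to C8. C6 has its hydrogen and is bonded to O5. N4 has the cyclopropyl group and single bonds to O5 and C8, and the product is drawn with no formal charges. C8 remains a methylene group, now standing between N4 and C2. The three-membered carbon ring of the cyclopropyl group is the same on both sides of the drawing.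

At the saddle point the reacting atoms C2, C6, O5, N4 and C8 form a ring of five atoms.

Counted from the complex of the two partners, the energies are electronic, at B3LYP-D3(BJ)/def2-SVP in the gas phase; how far a bond has come is measured by the share made of its change in Wiberg bond order from end to end of the path.

This step's barrier is 15.8 kcal/mol and its reaction energy -44.0 kcal/mol.

The saddle point in numbers: C8-C2 2.09 Å (bond order 0.36) and O5-C6 2.28 Å (bond order 0.27).

At the saddle point the two forming bonds have come 31% of their way on the mean; its class, 223 steps computed alike, has a median of 31%, with eight of ten from 28% to 33%: this step lies inside that span.

Halved at the median of their reaction energies, -43.3 kcal/mol, these steps show a median of 29% at the saddle points of the more downhill half and of 32% in the other half: in this class the bonds have come less far at the saddle points of the more downhill steps; this step is of the more downhill half.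

Beside two other classes computed alike, from the most downhill on, each with its median reaction energy and the median of how far the bonds have come at its saddle points: this step's class, 223 steps: -43.3 kcal/mol, 31%; a 1,3-dipolar cycloaddition of an azimine to an alkene, 45 steps: -26.9 kcal/mol, 39%; a loss of dihydrogen from a cyclohexa-1,4-diene to an arene, 45 steps: -3.4 kcal/mol, 47%.

Eight of ten or more of the steps of this step's class keep within 3 points of its median; allow for as much on a next step of the class; less far the more downhill that next step is.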